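`C/[CH:8]=[CH:3]/Cl.N#Cc1cccc([C:7](=[O:4])[O:6][OH:5])c1>>C[C@@H:8]1[C@@H:3](Cl)[O:5]1.N#Cc1cccc([C:7]([OH:4])=[O:6])c1`

`C/[CH:8]=[CH:3]/OC(F)(F)F.N#Cc1cccc([C:7](=[O:4])[O:6][OH:5])c1>>C[C@H:8]1[C@H:3](OC(F)(F)F)[O:5]1.N#Cc1cccc([C:7]([OH:4])=[O:6])c1`

Taken from left to right as drawn, the one reaction is an epoxidation of an alkene by a peracid (the Prilezhaev reaction) and so is the other.

Both the chloro member and the trifluoromethoxy member have the same peracid on the left-hand side: a benzene ring that carries a cyano group and, meta to it, a peroxy acid group, in which C7 is double-bonded to O4 and single-bonded to O6, O6 is joined to O5, and O5 bears H5. Its partner in each member is an alkene with the double bond C8-C3 and a methyl group on C8. The right-hand side of each member holds two molecules: an epoxide, the three-membered ring of C8, C3 and O5, and a carboxylic acid formed from the peracid. New on the right-hand side are the bonds C8-O5, C3-O5 and H5-O4. Gone are O5-H5 and O5-O6. C8-C3 drops to a single bond, C7-O4 drops to a single bond, and O6-C7 rises to a double bond. The one group that is changed stands on C3: a chlorine atom in the chloro member, and in the trifluoromethoxy member a trifluoromethoxy group bound through its oxygen. C3 is an atom whose bonds change: on the left-hand side the group stands on a carbon of the double bond, on the right-hand side on a ring carbon of the epoxide.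

The four reaction energies are electronic energies, computed at B3LYP-D3(BJ)/def2-SVP; either member's reaction energy is a difference between the separate, relaxed molecules of the two sides: right-hand side less left-hand side; reactants and products keep their gas-phase structures, and the solvent model is applied to these in a single-point calculation; a difference of 1.0 kcal/mol or less is too close to call; above that, the lower reaction energy is the more negative or less positive one.

In the gas phase, -51.5 kcal/mol is computed as the reaction energy of the chloro member, -53.4 kcal/mol as that of the trifluoromethoxy member; the trifluoromethoxy member's reaction energy is the lower of the two, by 1.9 kcal/mol.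

For the reaction energy in a conductor-like polarizable continuum model of acetonitrile the calculation returns -54.2 kcal/mol for the chloro member and -56.2 kcal/mol for the trifluoromethoxy member, so that the trifluoromethoxy member lies 2.0 kcal/mol lower.

The difference, the trifluoromethoxy member's reaction energy less the chloro member's, is itself a reaction energy: that of a formal exchange, the trifluoromethoxy member's reaction run forwards and the chloro member's run backwards.

The step from the gas phase to the conductor-like model of acetonitrile changes the reaction energy of the chloro member by -2.7 kcal/mol and that of the trifluoromethoxy member by -2.8 kcal/mol; the difference was -1.9 kcal/mol and becomes -2.0 kcal/mol: a change of 0.1 kcal/mol.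

For this class the count runs over 570 pairs, which draw on 412 reactions: a reaction energy shifts by 2.7 kcal/mol in the median, a difference by 0.3 kcal/mol (sizes only); eight in ten differences change by 0.8 kcal/mol at most; of 314 pairs with a lower member in the gas phase, that member is still the lower in the conductor-like model of acetonitrile in 288, the other one in none, and the call is too close in 26; this pair was itself counted.

On a further pair from this class, the difference in the gas phase serves as the estimate in the conductor-like model of acetonitrile, to within 0.8 kcal/mol eight times out of ten; in 288 of the 314 ranked pairs the lower member stays the same; the 0.3 kcal/mol of a difference compares with 2.7 kcal/mol for a reaction energy on its own: at least double; the 0.8 kcal/mol reflects how the differences scatter, not how accurate the continuum model is.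

Carried over unchanged, this pair's difference would be off by 0.1 kcal/mol, within the 0.8 kcal/mol allowed; in the gas phase as in the conductor-like model of acetonitrile, the lower reaction energy belongs to the trifluoromethoxy member.

How often such an estimate holds was counted on some computed cases of the class; for further cases it may hold less often.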